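Imagine that you have nothing before you but the drawn structures. The forecaster thought at once of an alkyl group changing places while the chain falls apart. Look at the reactant, `C[CH:6](C)[NH:8][CH2:7][NH:9]O`. The isopropyl carbon C6 is bonded to N8, N8 to the methylene carbon C7, and C7 to N9, which carries the hydroxyl group. On the product side you find `C[CH:6](C)[NH:9]O` and `[NH:8]=[CH2:7]`. What has to happen? The C6-N9 bond forms, C6-N8 breaks, C7-N9 breaks, and C7-N8 rises to a double bond. The four reacting atoms C6, N8, C7 and N9 close a ring of four atoms at the transition state.

How did the reasoning go from there? The forecaster judged a shift of a saturated carbon through a four-centre arrangement to be an unfavourable thermal process. It reasoned that the migrating carbon could not use inversion, so that the arrangement should be like a tight ion pair. In the forecaster's view C6 would carry positive character, and its two methyl groups would steady it somewhat. The forecaster pictured N9 as the incoming nucleophile and N8 as the departing one. On the hydroxyl group, it thought that N9 would be a poorer partner for C7, which should help the cleavage of that bond. A barrier typical of forbidden alkyl shifts of this kind was expected.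

And the geometry? The forecaster pictured C6 roughly midway between the two nitrogens, and it expected both contacts to be stretched because of the cationic character at C6. The forecaster reasoned that the bond from C7 to N9 would have to be substantially broken for the double bond of the imine to develop, but that it would trail the alkyl transfer. Bond making and bond breaking were both thought to be advanced and neither complete, so the forecaster judged the transition state to be central.

Now to the calculation, beginning with the geometry. You start from a C6-N8 distance of 1.47 Å at the reactant end of the path. The optimised saddle point has a C6-N8 distance of 2.44 Å at the transition state. On this departing contact, the forecast of 2.15 Å for C6-N8 was 0.29 Å too short. What about the incoming nitrogen? C6-N9 at the transition state, 2.12 Å, is shorter than C6-N8, 2.44 Å. By these distances, C6 lies more to the side of N9 than the forecaster's roughly midway picture had it. Turn next to the methylene end, where the reactant shows a C7-N9 distance of 1.48 Å at the reactant end of the path. The saddle point keeps a C7-N9 distance of 1.52 Å at the transition state. The forecast of 1.95 Å for C7-N9 was 0.43 Å too long.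

Which motion carries the molecule over the top? The structure has a single imaginary frequency of 421i cm-1, and of the stretching of the three forming and breaking bonds in the imaginary mode, C7-N9 makes up 4%.

How high is the climb? A convention is needed before any energy: the level is ωB97M-V/def2-TZVP//B3LYP-D3(BJ)/def2-SVP in the gas phase and the energies are given in electronic energy, unless something else is named; a barrier is counted from the minimum at the reactant end of the path. Computed in this way, the step has a barrier of 87.2 kcal/mol in electronic energy above the minimum at the reactant end of the path at ωB97M-V/def2-TZVP//B3LYP-D3(BJ)/def2-SVP in the gas phase. For the height, the blind forecast of 50.0 kcal/mol for the barrier in electronic energy above the minimum at the reactant end of the path at ωB97M-V/def2-TZVP//B3LYP-D3(BJ)/def2-SVP in the gas phase was 37.2 kcal/mol too low. The products lie at a 14.8 kcal/mol reaction energy in electronic energy between the minima at the two ends of the path at ωB97M-V/def2-TZVP//B3LYP-D3(BJ)/def2-SVP in the gas phase.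

How far has each bond come at the top? One more convention: the bond orders are of Wiberg's kind, in the IAO basis and the charges are IAO charges, at B3LYP-D3(BJ)/def2-SVP. Bond by bond, C6-N8 stands at 62% of its change in bond order at the transition state, and C6-N9 stands at 39% of its change in bond order. For the methylene end, C7-N9 stands at 10% of its change in bond order. On average the three forming and breaking bonds stand at 37% of their change in bond order. As to where the saddle point lies on the path, the blind forecast that the transition state would be central does not hold: the saddle point is early.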